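Let us start with what is drawn. In `COC(=O)[C:3](C#N)=[N+:5]=[N-:2]` the carbon C3 carries an ester group and a cyano group and is joined to the nitrogen N5, which in turn is joined to the terminal nitrogen N2. In `FC(F)(F)[C:8]#[CH:9]` the carbon C8 bears the trifluoromethyl group and C9 bears only a hydrogen. To reach `COC(=O)[C@@:3]1(C#N)[N:5]=[N:2][CH:9]=[C:8]1C(F)(F)F`, the bond C3-C8 forms and the bond N2-C9 forms. The reacting atoms C3, N5, N2, C9 and C8 make up a ring of five atoms at the saddle point, on the path where the ester carbonyl group lies s-cis to the C3-N5 double bond.

How high would the climb be, judged from the drawings alone? The forecaster reasoned that the two groups on the dipole carbon pull density away and should leave it a weak nucleophile. It reasoned that the trifluoromethyl group would make the alkyne an acceptor with no donor character. With no strong donor on either side, the orbital match was expected to be poor, and the barrier should then lie toward the upper range for cycloadditions of this type. For the reaction energy, the forecaster argued that two new sigma bonds in place of pi bonding would release much energy. It thought that the saturated ring carbon and the stabilised dipole should take back part of that gain.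

Before any number goes on the board, we fix the convention: energies are given in electronic energy at ωB97M-V/def2-TZVP//B3LYP-D3(BJ)/def2-SVP in the gas phase, unless something else is named, and a barrier is counted from the separated molecules. For the saddle point the calculation finds a 19.6 kcal/mol barrier in electronic energy above the separated molecules at ωB97M-V/def2-TZVP//B3LYP-D3(BJ)/def2-SVP in the gas phase. On the height of that climb, the blind forecast of 19.0 kcal/mol for the barrier in electronic energy above the separated molecules at ωB97M-V/def2-TZVP//B3LYP-D3(BJ)/def2-SVP in the gas phase was 0.6 kcal/mol too low, which counts as a hit. The product side comes out with a -43.3 kcal/mol reaction energy in electronic energy between the separate, relaxed molecules of the two sides at ωB97M-V/def2-TZVP//B3LYP-D3(BJ)/def2-SVP in the gas phase. The blind forecast of -34.0 kcal/mol for the reaction energy in electronic energy between the separate, relaxed molecules of the two sides at ωB97M-V/def2-TZVP//B3LYP-D3(BJ)/def2-SVP in the gas phase was 9.3 kcal/mol too high.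

Now we change the kind of energy and keep the same saddle point. With the vibrations at their ground level we have a 20.2 kcal/mol barrier in electronic energy with zero-point energy above the separated molecules at ωB97M-V/def2-TZVP//B3LYP-D3(BJ)/def2-SVP in the gas phase. The thermal terms then lead to a 19.8 kcal/mol barrier in enthalpy above the separated molecules at ωB97M-V/def2-TZVP//B3LYP-D3(BJ)/def2-SVP in the gas phase. The free energy of activation is the difference in Gibbs energy between the transition state and the starting molecules, the quantity that enters the rate expression. Here we write down a 32.7 kcal/mol barrier in free energy (harmonic, 1 atm) above the separated molecules at ωB97M-V/def2-TZVP//B3LYP-D3(BJ)/def2-SVP in the gas phase. Treating the soft vibrations differently yields a 33.6 kcal/mol barrier in free energy (low modes after Grimme, 1 atm) above the separated molecules at ωB97M-V/def2-TZVP//B3LYP-D3(BJ)/def2-SVP in the gas phase. With the other standard state the same treatment gives a 31.7 kcal/mol barrier in free energy (low modes after Grimme, 1 M) above the separated molecules at ωB97M-V/def2-TZVP//B3LYP-D3(BJ)/def2-SVP in the gas phase.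

Next we keep the geometries and change the level: the barrier in electronic energy above the separated molecules in the gas phase, always with the saddle point and the minima on both sides as optimised at B3LYP-D3(BJ)/def2-SVP, comes to 13.7 kcal/mol at B3LYP-D3(BJ)/def2-SVP, 20.2 kcal/mol at B3LYP/6-31G(d), 18.9 kcal/mol at B3LYP-D3(BJ)/def2-TZVP, 20.6 kcal/mol at ωB97X-D/6-311+G(d,p) and 19.6 kcal/mol at ωB97M-V/def2-TZVP. As the shift for one of them, set against B3LYP-D3(BJ)/def2-SVP, ωB97X-D/6-311+G(d,p)//B3LYP-D3(BJ)/def2-SVP raises the barrier, counted from the separated molecules, by 6.9 kcal/mol, both in electronic energy in the gas phase.

The surrounding medium comes at the end. For the polar case, going from the gas phase to the SMD (solvation model based on density) continuum model of acetonitrile at B3LYP-D3(BJ)/def2-SVP, in electronic energy, raises the barrier, counted from the separated molecules, by 1.4 kcal/mol. For the other medium, going from the gas phase to the SMD (solvation model based on density) continuum model of toluene at B3LYP-D3(BJ)/def2-SVP, in electronic energy, moves the barrier, counted from the separated molecules, by 0.9 kcal/mol, which counts as about the same.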